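What has to be known before any number is what the drawing holds: `C[CH:8]=[N+:2]=[N-:1].c1ccc([C:9]#[CH:7])nc1>>C[C@H:8]1[N:2]=[N:1][C:9](c2ccccn2)=[CH:7]1`. The forecaster reasoned that the diazo carbon C8 would be the nucleophilic end of the three-atom unit. It reasoned that the methyl group on C8 would raise the electron density there. The forecaster argued that the pyridyl ring on C9 would polarise the triple bond and make the terminal carbon C7 the site of attack. From this the carbon-carbon distance at the saddle point should be noticeably shorter than the nitrogen-carbon distance. The forecaster reasoned that the methyl group and the pyridyl ring should narrow the orbital gap relative to an unactivated alkyne. The forecaster expected the step to release energy. With the forming bonds still long, the transition state should come early on the path. The forecaster guessed a figure for the barrier and for each of the two distances.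

As drawn, from left to right, this step is a 1,3-dipolar cycloaddition of a diazo compound to an alkyne. Partner A is `C[CH:8]=[N+:2]=[N-:1]`, which bears N1, N2 and C8, and partner B is `[CH:7]#[C:9]c1ccccn1`, which bears C7 and C9. Read off the drawing, two bonds form, C8-C7 and N1-C9, and the product carries a ring of five atoms. The methyl group stays on C8, C7 keeps its hydrogen, and C9 keeps the pyridyl ring.

What needs checking next is the geometry. How close has C8 come to C7 at the saddle point? The optimised structure has a C8-C7 distance of 2.17 Å at the transition state, and here the forecast of 2.22 Å for C8-C7 is 0.05 Å longer than the calculated value and counts as a hit. In the closed ring this pair has a C8-C7 distance of 1.49 Å at the product end of the path.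

The second contact needs the same check. The saddle point shows an N1-C9 distance of 2.54 Å at the transition state. The forecast of 2.62 Å for N1-C9 is 0.08 Å longer than the calculated value and counts as a hit. The closed ring has an N1-C9 distance of 1.44 Å at the product end of the path.

Distances are one matter and cost another. Here the level is ωB97M-V/def2-TZVP//B3LYP-D3(BJ)/def2-SVP in the gas phase, energies are told in electronic energy and a barrier is measured from the separated molecules, save where something else is named. What does it take to bend each partner into the saddle-point shape, and what comes back once they interact? The 13.1 kcal/mol of electronic energy to distort partner A, the 7.3 kcal/mol of electronic energy to distort partner B and the electronic interaction energy of -11.4 kcal/mol between them add up to the barrier of 9.0 kcal/mol in electronic energy above the separated molecules at B3LYP-D3(BJ)/def2-SVP in the gas phase. Which partner pays the larger share? The electronic distortion energy of partner B at B3LYP-D3(BJ)/def2-SVP in the gas phase, 7.3 kcal/mol, is smaller than that of partner A, 13.1 kcal/mol.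

Could a surrounding medium move the figure? At B3LYP-D3(BJ)/def2-SVP, in electronic energy, the SMD (solvation model based on density) continuum model of acetonitrile in place of the gas phase moves the barrier, counted from the separated molecules, by 0.9 kcal/mol: the two values count as about the same. And how much hangs on the choice of method? With the saddle point and the minima on both sides kept as optimised at B3LYP-D3(BJ)/def2-SVP, the barrier in electronic energy above the separated molecules in the gas phase comes to 9.0 kcal/mol at B3LYP-D3(BJ)/def2-SVP, 11.3 kcal/mol at M06-2X/6-31G(d), 12.7 kcal/mol at ωB97X-D/6-311+G(d,p), 14.1 kcal/mol at ωB97X-D/def2-TZVP and 12.7 kcal/mol at ωB97M-V/def2-TZVP; the blind forecast of 11.0 kcal/mol for the barrier in electronic energy above the separated molecules at ωB97M-V/def2-TZVP//B3LYP-D3(BJ)/def2-SVP in the gas phase lies 1.7 kcal/mol under the calculated value and counts as a hit.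

What lies at the end of the path? Beyond the saddle point the calculation arrives at a reaction energy of -63.2 kcal/mol at ωB97M-V/def2-TZVP//B3LYP-D3(BJ)/def2-SVP in the gas phase, in electronic energy, between the separate, relaxed molecules of the two sides.

The remaining question is how far the bonds have come when the barrier is crossed. The bond orders are of Wiberg's kind, in the IAO basis and the charges are IAO charges, at B3LYP-D3(BJ)/def2-SVP. The two forming bonds carry a bond order of 0.33 for C8-C7 at the transition state and a bond order of 0.17 for N1-C9. Beside them stand a bond order of 1.29 for C8-N2, a bond order of 2.53 for C7-C9 and a bond order of 2.33 for N2-N1. Set against the whole path, C8-C7 has made 32% of its change in bond order, and N1-C9 has made 16% of its change in bond order. On average the two forming bonds stand at 24% of their change in bond order. The blind forecast that the transition state would be early holds: the saddle point is early.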